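`C[C:7]1(C)[C:2](C=O)=[CH:8][CH2:9][S:5]1(=O)=O`

Two bonds have to break, C7-S5 and C9-S5, and both run from the same sulfur atom: `C[C:7]1(C)[C:2](C=O)=[CH:8][CH2:9][S:5]1(=O)=O>>C[C:7](C)=[C:2](C=O)[CH:8]=[CH2:9].O=[S:5]=O`. The step drawn here, read from left to right, is a cheletropic loss of sulfur dioxide from a 3-sulfolene to a diene.

Read the left side atom by atom. The ring has five members, one sulfur and four carbons. S5 carries two oxygens and stands between C7 and C9. C7 bears two methyl groups and is joined to C2. C2 bears the formyl group and is double-bonded to C8, and C8 is joined to the methylene carbon C9.

On the right side, S5 has left the carbons and stands with its two oxygens as `O=[S:5]=O`. What remains is the diene `[CH2:9]=[CH:8][C:2](C=O)=[C:7](C)C`, in which C7, C2, C8 and C9 form a chain of four carbons. The carbon skeleton is redrawn as well: C7-C2 rises to a double bond, C8-C9 rises to a double bond, and C2-C8 drops to a single bond. As drawn, the oxygens on S5, the formyl group on C2 and the two methyl groups on C7 keep their bonds.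

Two conventions apply from here on. Throughout, the level is B3LYP-D3(BJ)/def2-SVP in the gas phase, the energies are given in electronic energy and a barrier is counted from the minimum at the reactant end of the path, unless something else is named. Likewise, the bond orders are of Wiberg's kind, in the IAO basis.

Look at S5 and the two carbons bonded to it, C7 and C9. At 2% of the stretch of the path in which the bonds change, the electronic energy at B3LYP-D3(BJ)/def2-SVP in the gas phase is 6.8 kcal/mol above the minimum at the reactant end of the path, with C7-S5 at 1.94 Å (bond order 0.65), C9-S5 at 1.87 Å (0.70).

The ring has to give up S5 with both of its carbon partners. Where on the path does the transition state lie? The transition state is reached at 49% of the stretch of the path in which the bonds change.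

How high is it? The calculation finds a barrier of 22.6 kcal/mol above the minimum at the reactant end of the path, in electronic energy at B3LYP-D3(BJ)/def2-SVP in the gas phase. Beside that figure stands a barrier of 36.6 kcal/mol above the minimum at the reactant end of the path, in electronic energy at ωB97M-V/def2-TZVP//B3LYP-D3(BJ)/def2-SVP in the gas phase.

How far have the bond changes come at the transition state? Judged by how far the bond changes have come at the transition state, 60% on average (under 40% early, over 60% late), the transition state is central; the per cent of the stretch says where it lies on the way, which is another measure. Along the path the bonds change in one stage.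

How much bond order remains between S5 and its two carbons on the other side of the transition state? At 98% of the stretch of the path in which the bonds change, the electronic energy at B3LYP-D3(BJ)/def2-SVP in the gas phase is 13.9 kcal/mol above the minimum at the reactant end of the path, with C7-S5 at 2.80 Å (bond order 0.06), C9-S5 at 2.94 Å (0.05). At 98% of that stretch the path is not yet at its end: the energy there lies 9.8 kcal/mol above the minimum at the product end of the path. The calculation gives a reaction energy of 4.1 kcal/mol between the minima at the two ends of the path, in electronic energy at B3LYP-D3(BJ)/def2-SVP in the gas phase. This step's reaction energy is better taken from ωB97M-V/def2-TZVP, which on the same geometries gives +16.3 kcal/mol.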